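I start with what the forecaster could see. It had the two structures, the list of bonds that change, the level and the medium. It had no number from the calculation.

So I look at the same things. The reactant is `CC(=O)C(=O)C(C)=C(C)C`, with labels `C[C:1](=O)[C:3](=O)[C:5](C)=[C:9](C)C`. The product is `C[C:1](=O)[C:9](C)(C)[C:5](C)=[C:3]=O`. C1 is the carbonyl carbon of the acetyl group. C3 is the neighbouring carbonyl carbon. C5 and C9 are the two alkene carbons, and C9 carries two methyl groups. C3-C1 breaks. C1-C9 forms. In the drawings C5-C9 drops to a single bond. C3-C5 rises to a double bond. C3 keeps its oxygen, so it ends as the middle carbon of a cumulated pair of double bonds. The acetyl group has moved from C3 to C9. The reacting atoms C1, C3, C5 and C9 close a ring of four atoms at the transition state.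

Now the forecast. The forecaster pictured the acetyl group shifting within that four-membered array through one tight transition state. It reasoned that a four-centre shift of this kind should be costly. The forecaster thought the acyl carbon could take up electron density from the alkene while it lets C3 go, and that this would make the barrier lower than in a purely hydrocarbon shift. It reasoned that the methyl groups on C9 would stabilise positive character developing there. The forecaster judged that the new quaternary carbon and the high-energy cumulated group of the product should keep the barrier high all the same. On geometry, the forecaster pictured the migrating carbon roughly midway between its old and its new partner. It expected the breaking bond to be stretched, and it expected the forming bond to be a little longer than that. The forecaster concluded that such even making and breaking should give a central transition state.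

Time for the calculation. I take geometry before energy. I ask where C1 sits at the saddle point. On the side it leaves, the bond begins as a C3-C1 distance of 1.55 Å at the reactant end of the path, and the optimised saddle point has a C3-C1 distance of 1.99 Å at the transition state. On this bond, the forecast of 2.02 Å for C3-C1 was 0.03 Å too long, which counts as a hit.

Next the side it approaches. The saddle point shows a C1-C9 distance of 2.05 Å, on the way to a C1-C9 distance of 1.55 Å at the product end of the path. The blind forecast of 2.15 Å for C1-C9 at the transition state was 0.10 Å too long, which counts as a hit.

Lengths are one gauge. Bond orders are another. A word on terms: by bond order is meant the Wiberg bond order in the IAO basis, by charge the IAO charge, at B3LYP-D3(BJ)/def2-SVP. At the saddle point I find a C3-C1 bond order of 0.38 at the transition state and a C1-C9 bond order of 0.40. The other two ring bonds come with a C3-C5 bond order of 1.16 and a C5-C9 bond order of 1.19. How far along is that? C3-C1 has covered 59% of the way to its product bond order. C1-C9 has covered 43% of the way to its product bond order. As a mean, the two forming and breaking bonds have made 51% of their change in bond order on average. The computed measure of evenness is a synchronicity of 0.85 at the transition state. About the course of the path, the path has a single stage. On where the saddle point lies along it, the blind forecast that the transition state would be central holds: this is a central transition state.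

Now the energy. I fix the convention once: what follows is electronic energy at ωB97M-V/def2-TZVP on geometries from B3LYP-D3(BJ)/def2-SVP in the gas phase wherever nothing else is named, with each barrier counted from the minimum at the reactant end of the path. The two end points are separated by a reaction energy of 0.3 kcal/mol in electronic energy between the minima at the two ends of the path at ωB97M-V/def2-TZVP//B3LYP-D3(BJ)/def2-SVP in the gas phase. What does the climb between them cost? The calculation finds a barrier in electronic energy above the minimum at the reactant end of the path at ωB97M-V/def2-TZVP//B3LYP-D3(BJ)/def2-SVP in the gas phase that comes to 68.8 kcal/mol. Against that number, the blind forecast of 39.0 kcal/mol for the barrier in electronic energy above the minimum at the reactant end of the path at ωB97M-V/def2-TZVP//B3LYP-D3(BJ)/def2-SVP in the gas phase was 29.8 kcal/mol too low.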